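`COc1ccc([C:9]2=[CH:5][C@H:1](C)[S:4](=O)(=O)[CH2:2]2)cc1>>COc1ccc([C:9](/[CH:5]=[CH:1]/C)=[CH2:2])cc1.O=[S:4]=O`

`C[C@H:1]1[CH:5]=[C:9](C2CCC2)[CH2:2][S:4]1(=O)=O>>C/[CH:1]=[CH:5]/[C:9](C1CCC1)=[CH2:2].O=[S:4]=O`

One class holds both reactions shown: taken from left to right as drawn, either one is a cheletropic loss of sulfur dioxide from a 3-sulfolene to a diene.

Same in both members: the left-hand side is one molecule, a five-membered ring containing a sulfur that carries two oxygens, and the right-hand side is two molecules, an open-chain diene and sulfur dioxide. Ring atoms in order: S4, C1, C5, C9, C2, and back to S4. C1 bears a methyl group and is a stereocentre, C2 is a methylene, and C5 and C9 share the ring's double bond.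

Gone on the right-hand side: C1-S4 and C2-S4. Two bonds break, so the ring is open and S4 stands in sulfur dioxide with its two oxygens. In the diene, C1-C5 rises to a double bond, C9-C2 rises to a double bond, and C5-C9 drops to a single bond. The chain now reads methyl, C1, C5, C9, C2, with C2 a terminal methylene.

The one thing changed is the group on C9. In the 4-methoxyphenyl member it is a benzene ring joined to C9 through one ring carbon, with the methoxy group on the para carbon. In the cyclobutyl member it is the saturated cyclobutyl ring, joined to C9 through one of its carbons. On both sides the group sits directly on C9, an atom whose bonds change: on the left-hand side on the ring's double bond and next to C2, on the right-hand side on the inner diene carbon, bonded to C5 and C2.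

Neither the kind of energy nor the medium changes: each number is an electronic reaction energy in the gas phase; which member has the lower, that is the more negative, reaction energy is said only for differences above 1.0 kcal/mol; one definition serves both members: right-hand side less left-hand side, taken between the separate, relaxed molecules of the two sides; the four numbers rest on the structures optimised at B3LYP-D3(BJ)/def2-SVP.

At B3LYP-D3(BJ)/def2-SVP, 11.1 kcal/mol is computed as the reaction energy of the 4-methoxyphenyl member, 10.0 kcal/mol as that of the cyclobutyl member, so that the cyclobutyl member lies 1.1 kcal/mol lower.

At ωB97M-V/def2-TZVP the reaction energy of the 4-methoxyphenyl member is 18.9 kcal/mol and that of the cyclobutyl member 18.8 kcal/mol: a difference of 0.1 kcal/mol, too close to call.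

The difference, the cyclobutyl member's reaction energy less the 4-methoxyphenyl member's, is what a formal exchange would cost or give: the cyclobutyl member's reaction forwards together with the 4-methoxyphenyl member's backwards.

Putting ωB97M-V/def2-TZVP in place of B3LYP-D3(BJ)/def2-SVP shifts the 4-methoxyphenyl member's reaction energy by +7.8 kcal/mol and the cyclobutyl member's by +8.8 kcal/mol; that takes the difference from -1.1 kcal/mol to -0.1 kcal/mol: a change of 1.0 kcal/mol.

For 397 pairs from 293 reactions of the class, one reaction energy shifts by 9.1 kcal/mol and a pair's difference by 0.7 kcal/mol (median sizes); in eight pairs out of ten the difference changes by 1.5 kcal/mol at most; 300 pairs can be ranked at B3LYP-D3(BJ)/def2-SVP, and at ωB97M-V/def2-TZVP the ranking is unchanged in 269, reversed in none and lost, as too close, in 31; this pair is part of that count.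

In the case of one more pair from this class, carry the difference at B3LYP-D3(BJ)/def2-SVP over unchanged; eight times out of ten the difference at ωB97M-V/def2-TZVP lies within 1.5 kcal/mol of that; the ranking is kept in 269 of 300 ranked pairs; the 0.7 kcal/mol of a difference compares with 9.1 kcal/mol for a reaction energy on its own: at least double; whether either level is right in itself, these counts do not say.

In this pair the difference changes by 1.0 kcal/mol, within the rule's 1.5 kcal/mol; and a ranking is possible at B3LYP-D3(BJ)/def2-SVP (the cyclobutyl member lower) but not at ωB97M-V/def2-TZVP.

How often such an estimate holds was counted on some computed cases of the class; for further cases it may hold less often.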